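`C[CH:6]=[C:9]=O.FC(F)[CH:5]=[O:8]`

Draw the two reactions side by side and only one thing differs. In both, methylketene, `C[CH:6]=[C:9]=O`, meets an aldehyde. On the ketene, C6 carries a methyl group and C9 carries the ketene oxygen. The aldehyde carbon C5 carries a difluoromethyl group in one member, `[O:8]=[CH:5]C(F)F`, and a 3,5-difluorophenyl group in the other, `[O:8]=[CH:5]c1cc(F)cc(F)c1`. The group that changes therefore sits directly on an atom that gains a bond. C6-C5 forms at that carbon, and C9-O8 forms at the oxygen of the same carbonyl. C6-C9 drops to a single bond, and C5-O8 drops to a single bond. The two new bonds close a four-membered ring, and both products have that ring.

What would a chemist guess from the drawings alone? The forecaster expected the group on C5 to matter most for C6-C5. The forecaster reasoned that a more electrophilic C5 would mean a lower barrier. The forecaster thought the difluoromethyl group would pull density straight out of the carbonyl and leave C5 very receptive to C6. The forecaster reasoned that the ring would withdraw electrons too, but that its conjugation with the carbonyl would have to be given up as C5 became tetrahedral. The forecaster concluded that the difluoromethyl member would have the lower barrier, and it guessed a figure for the gap.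

Unless something else is named, an energy here is an electronic energy at ωB97M-V/def2-TZVP on geometries from B3LYP-D3(BJ)/def2-SVP in the gas phase, and a barrier is counted from the separated molecules. The blind forecast that the difluoromethyl member would have the lower barrier holds: the barrier in electronic energy above the separated molecules at ωB97M-V/def2-TZVP//B3LYP-D3(BJ)/def2-SVP in the gas phase for the 3,5-difluorophenyl member, 22.7 kcal/mol, is higher than that for the difluoromethyl member, 20.4 kcal/mol. As for the size, the blind forecast of 4.0 kcal/mol for the gap by which the difluoromethyl member would lie below the other, both barriers taken in electronic energy above the separated molecules at ωB97M-V/def2-TZVP//B3LYP-D3(BJ)/def2-SVP in the gas phase, came out 1.7 kcal/mol too large, which counts as a hit. Member against member, the barrier in electronic energy above the separated molecules at ωB97M-V/def2-TZVP//B3LYP-D3(BJ)/def2-SVP in the gas phase of the difluoromethyl member lies 2.3 kcal/mol below that of the 3,5-difluorophenyl member.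

Now the transition states themselves. Charges are IAO charges and bond orders are Wiberg bond orders in the IAO basis, at B3LYP-D3(BJ)/def2-SVP. The transition state is early in both members. The varied group stands on C5, and the bond to ask about next is C6-C5. At the atoms of that bond, the two members are about the same in the charge on C6 and the charge on C5, all at the transition state. At the transition state of the 3,5-difluorophenyl member, C6-C5 is less advanced than C9-O8. How far have the two new bonds come as a pair? The mean share of their change in bond order that the two forming bonds have made at the transition state of the difluoromethyl member, 33%, is smaller than that at the transition state of the 3,5-difluorophenyl member, 40%. And how evenly do they come on? The synchronicity at the transition state of the difluoromethyl member, 0.80, is larger than that at the transition state of the 3,5-difluorophenyl member, 0.64.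

The other new bond runs to the aldehyde oxygen. At that atom, the charge on O8 at the transition state of the difluoromethyl member, -0.49 e, is more negative than that at the transition state of the 3,5-difluorophenyl member, -0.33 e. How does the step end in each member? The reaction energy in electronic energy between the separate, relaxed molecules of the two sides at ωB97M-V/def2-TZVP//B3LYP-D3(BJ)/def2-SVP in the gas phase for the 3,5-difluorophenyl member, -32.4 kcal/mol, is higher than that for the difluoromethyl member, -39.7 kcal/mol. The barrier in electronic energy above the separated molecules at B3LYP-D3(BJ)/def2-SVP in the gas phase for the 3,5-difluorophenyl member, 16.1 kcal/mol, is lower than that for the difluoromethyl member, 17.6 kcal/mol.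

That leaves C9, the partner of O8 in the new bond. The charge on C9 at the transition state of the 3,5-difluorophenyl member, 0.43 e, is more negative than that at the transition state of the difluoromethyl member, 0.49 e. Does the charge on C9 go along with the barrier in this pair?

In this pair the lower barrier in electronic energy above the separated molecules at ωB97M-V/def2-TZVP//B3LYP-D3(BJ)/def2-SVP in the gas phase goes with the more positive charge on C9 at the transition state.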